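Draw the two ketenes side by side: `O=[C:5]=[CH:3]Br`, the bromo member, and `O=[C:5]=[CH:3]F`, the fluoro member. Each meets the same thiophene aldehyde, `[O:7]=[CH:9]c1cccs1`, and the two reactions differ in nothing else. The halogen stands on C3, the end carbon of the ketene, an atom that gains a bond in this step. C5 is the central ketene carbon, right next to the halogen-bearing carbon. C9 and O7 are the carbon and oxygen of the aldehyde, with the thiophene ring on C9. C3-C9 forms and C5-O7 forms. The product, `O=C1O[C@H](c2cccs2)[C@H]1Br` for bromine, is a four-membered lactone.

The forecaster reasoned from these structures that fluorine would pull electron density away from C3 more strongly than bromine and that C5 would then take up the lone pair of O7 more readily. The forecaster expected the lone pairs of fluorine to push into the ketene pi system more effectively than those of bromine and to leave that ketene less stable at the start. A less stable ketene should have less to climb to the same type of product. The forecaster concluded that the fluoro member would have the lower barrier, and the forecaster judged the size of the gap as well.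

Unless something else is named, an energy here is an electronic energy at ωB97M-V/def2-TZVP on geometries from B3LYP-D3(BJ)/def2-SVP in the gas phase, and a barrier is counted from the separated molecules. The blind forecast that the fluoro member would have the lower barrier holds: the barrier in electronic energy above the separated molecules at ωB97M-V/def2-TZVP//B3LYP-D3(BJ)/def2-SVP in the gas phase for the bromo member, 17.2 kcal/mol, is higher than that for the fluoro member, 9.9 kcal/mol. As for the size of the difference, the blind forecast of 2.0 kcal/mol for the gap by which the fluoro member would lie below the other, both barriers taken in electronic energy above the separated molecules at ωB97M-V/def2-TZVP//B3LYP-D3(BJ)/def2-SVP in the gas phase, came out 5.3 kcal/mol too small. In the calculation, the barrier in electronic energy above the separated molecules at ωB97M-V/def2-TZVP//B3LYP-D3(BJ)/def2-SVP in the gas phase of the bromo member lies 7.3 kcal/mol above that of the fluoro member.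

Now for the two transition states, taken bond by bond. By bond order is meant the Wiberg bond order in the IAO basis, by charge the IAO charge, at B3LYP-D3(BJ)/def2-SVP. The halogen stands on C3, and the bond there is C3-C9. In the optimised structures, C3-C9 at the transition state of the bromo member, 2.57 Å, is shorter than that bond at the transition state of the fluoro member, 2.64 Å. At the other new bond, C5-O7 at the transition state of the fluoro member, 1.72 Å, is longer than that bond at the transition state of the bromo member, 1.59 Å. Each member can then be read on its own. C5-O7 is further along than C3-C9 at the transition state of the fluoro member, and at the transition state of the bromo member, C5-O7 is further along than C3-C9. Along the path, the transition state is early in both members.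

The charges on the reacting atoms come next. On the halogen-bearing carbon, the charge on C3 at the transition state of the bromo member, -0.40 e, is more negative than that at the transition state of the fluoro member, -0.05 e. On the central ketene carbon, the charge on C5 at the transition state of the fluoro member, 0.40 e, is more negative than that at the transition state of the bromo member, 0.43 e. On the aldehyde side, the charge on C9 at the transition state of the fluoro member, 0.18 e, and that at the transition state of the bromo member, 0.17 e, are about the same, and the charge on O7 at the transition state of the fluoro member, -0.34 e, is more negative than that at the transition state of the bromo member, -0.31 e.

Looking at the whole step, the reaction energy in electronic energy between the separate, relaxed molecules of the two sides at ωB97M-V/def2-TZVP//B3LYP-D3(BJ)/def2-SVP in the gas phase for the bromo member, -31.9 kcal/mol, is higher than that for the fluoro member, -40.3 kcal/mol. For comparison, the barrier in electronic energy above the separated molecules at B3LYP-D3(BJ)/def2-SVP in the gas phase for the bromo member, 10.0 kcal/mol, is higher than that for the fluoro member, 3.9 kcal/mol.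

Does the C5-O7 distance at the transition state go along with the barrier here?

In this pair the lower barrier in electronic energy above the separated molecules at ωB97M-V/def2-TZVP//B3LYP-D3(BJ)/def2-SVP in the gas phase goes with the longer C5-O7 distance at the transition state.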